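Question: which bonds must be made and broken in `[Cl:2][C:3][Cl:7].CC(C)CC(C)(C)[C:5]#[CH:1]>>CC(C)CC(C)(C)[C:5]1=[CH:1][C@@:3]1([Cl:2])[Cl:7]`, what is each molecule on the two sides, and where does this step stand in its class?

As drawn, from left to right, this step is an addition of a singlet carbene to an alkyne (a cyclopropene forms).

C3-C1 and C3-C5 are the two bonds to be made, and both end at the carbene carbon C3. No bond is drawn as broken outright. Between C1 and C5 the drawing has a triple bond on the reactant side and a double bond on the product side. One reactant is the carbene itself: the carbon C3 with the chlorine atoms Cl2 and Cl7 on it, and no hydrogen. The other reactant is a terminal alkyne. C1 is its end carbon and carries one hydrogen. C5 carries the alkyl chain, joined through a carbon that holds two methyl groups and a methylene group, and that methylene group leads on to an isopropyl end. The product is a cyclopropene, a ring of three carbon atoms with a double bond in it. C3 is its saturated ring carbon, with Cl2 and Cl7 both on it; C1 is the ring carbon with the hydrogen, and C5 is the ring carbon with the chain.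

The comparison is of electronic energies in the gas phase; the geometries come from B3LYP-D3(BJ)/def2-SVP and stay the same at both levels; reaction energies are differences between the separate, relaxed molecules of the two sides.

From B3LYP/def2-SVP to B3LYP-D3(BJ)/def2-SVP this step's reaction energy goes from -68.1 kcal/mol to -75.8 kcal/mol, a shift of -7.7 kcal/mol.

Over 239 counted steps of this class, shifts run from -7.8 kcal/mol to -3.3 kcal/mol in eight cases of ten, with a median of -4.7 kcal/mol; this step is among those counted and lies inside that span.

Given a further step of the class, take 4.7 kcal/mol off its reaction energy at B3LYP/def2-SVP to estimate the one at B3LYP-D3(BJ)/def2-SVP, give or take 3.1 kcal/mol, as far as that span reaches from the median; it is the shift's spread that the margin measures: how near either level comes to the true value is another matter.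

On this step: -68.1 kcal/mol less 4.7 kcal/mol gives -72.8 kcal/mol; the calculation at B3LYP-D3(BJ)/def2-SVP has -75.8 kcal/mol, 3.0 kcal/mol away, inside the margin. With the geometries unchanged, a better level, ωB97M-V/def2-TZVP, gives this step a reaction energy of -69.0 kcal/mol.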